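`C1CCC([C@@H:5]([CH:3]=[CH2:4])[S:7][C:2]#[N:8])C1>>C1CCC(/[CH:5]=[CH:3]/[CH2:4][N:8]=[C:2]=[S:7])C1`

`c1cncc([C@@H:5]([CH:3]=[CH2:4])[S:7][C:2]#[N:8])c1>>c1cncc(/[CH:5]=[CH:3]/[CH2:4][N:8]=[C:2]=[S:7])c1`

Read from left to right, both reactions drawn here are of one class: each is a [3,3]-sigmatropic rearrangement of an allylic cyanate or thiocyanate to an isocyanate or isothiocyanate.

The cyclopentyl member and the 3-pyridyl member differ in one place, the group on C5. In the cyclopentyl member that group is a saturated ring of five carbons; in the 3-pyridyl member it is a six-membered ring holding one nitrogen, with one ring carbon between that nitrogen and the carbon joined to C5. The rest of each starting molecule is the same allylic thiocyanate. C5 carries one hydrogen, the ring group, the sulfur S7 and a vinyl group made of C3 and the terminal carbon C4; S7 carries the cyano group, with C2 triple-bonded to N8. In both reactions N8-C4 forms and S7-C5 breaks. C5-C3 rises to a double bond and C3-C4 drops to a single bond, while C2-S7 rises to a double bond and N8-C2 drops to a double bond. The reacting atoms form a ring of six atoms. The changed group sits directly on C5, an atom of the bond that breaks. Each product is an allylic isothiocyanate: N8 is bonded to the methylene carbon C4, and the ring group stays on C5, at one end of a trans double bond.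

Either member's barrier starts from the reactant at its lowest located minimum; gaps of 1.0 kcal/mol or less are left uncalled; all barriers here come from one level, B3LYP-D3(BJ)/def2-SVP, in the gas phase; both kinds of energy rest on the geometries computed at B3LYP-D3(BJ)/def2-SVP, and the harmonic frequencies are computed there too; for the free energies every molecule counts as an ideal gas at 1 atm and 298.15 K.

In electronic energy the barrier is 16.3 kcal/mol for the cyclopentyl member and 12.4 kcal/mol for the 3-pyridyl member: the 3-pyridyl member has the lower one, by 3.9 kcal/mol.

The barriers in free energy are 17.1 kcal/mol for the cyclopentyl member and 12.5 kcal/mol for the 3-pyridyl member: the two lie 4.6 kcal/mol apart, and the 3-pyridyl member has the lower barrier.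

The change from electronic energy to free energy moves the cyclopentyl member's barrier by +0.8 kcal/mol and the 3-pyridyl member's by +0.1 kcal/mol; the 3-pyridyl member's barrier less the cyclopentyl member's makes a gap of -3.9 kcal/mol before the change and of -4.6 kcal/mol after, a move of 0.7 kcal/mol.

Across 206 counted pairs of 148 reactions in this class, 0.6 kcal/mol is the median size of a barrier's move and 0.4 kcal/mol that of a gap's; eight of ten gaps move by 1.1 kcal/mol or less; where the gap is called in electronic energy, in 141 pairs, the order holds in free energy in 125, turns in none and is too close to call in 16; this pair is among those counted.

With a further pair of the class in view, the gap in free energy is estimated as the gap in electronic energy, plus or minus 1.1 kcal/mol in eight cases of ten; the barriers themselves move somewhat further: 0.6 kcal/mol in the median against 0.4 kcal/mol, less than twice as far; what is counted is how the change of the kind of energy carries through a pair, not the error of the harmonic treatment.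

Worked on this pair: a move of 0.7 kcal/mol, within the 1.1 kcal/mol that eight of ten keep; the order of the two holds, with the 3-pyridyl member the lower in electronic energy as in free energy.

How often such an estimate holds was counted on some computed cases of the class; for further cases it may hold less often.

Outside that comparison, on the same geometries, the more reliable ωB97M-V/def2-TZVP gives electronic barriers of 24.8 kcal/mol for the cyclopentyl member and 22.5 kcal/mol for the 3-pyridyl member.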